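`CCO[C@:3]1(C)[CH:7]=[CH:4][O:9]1>>CCO/[C:3](C)=[CH:7]/[CH:4]=[O:9]`

`CC(C)(C)[C@:3]1(C)[CH:7]=[CH:4][O:9]1>>CC(C)(C)/[C:3](C)=[CH:7]/[CH:4]=[O:9]`

Read from left to right, both reactions drawn here are of one class: each is a four-electron ring opening of a 2H-oxete.

The ethoxy member and the tert-butyl member share one four-membered ring of three carbon atoms and one oxygen atom, with a carbon-carbon double bond in it and a methyl group on its saturated carbon. Around the ring the atoms run C3, C7, C4, O9, and O9 closes back on C3. In both reactions one bond breaks, O9-C3, and the ring opens. No bond forms as drawn. C4-O9 rises to a double bond, C7-C3 rises to a double bond, and C4-C7 drops to a single bond. The one group that is changed is the second substituent on C3: an ethoxy group, joined through its oxygen, in the ethoxy member and a tert-butyl group, joined through its quaternary carbon, in the tert-butyl member. It sits directly on an atom of the breaking bond. Each product is an open-chain unsaturated aldehyde, with C4 as the aldehyde carbon and C3 carrying the methyl group and the changed group.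

At 1.0 kcal/mol or less a gap counts as too close to call; every barrier below is an electronic energy in the gas phase; each structure is the one optimised at B3LYP-D3(BJ)/def2-SVP, whatever the level of its energy; either member's barrier starts from the reactant at its lowest located minimum. The ethoxy member comes to a barrier of 8.9 kcal/mol at B3LYP-D3(BJ)/def2-SVP, the tert-butyl member to one of 23.9 kcal/mol: the ethoxy member has the lower barrier, by 15.0 kcal/mol. At ωB97M-V/def2-TZVP one finds a barrier of 12.2 kcal/mol for the ethoxy member and of 27.5 kcal/mol for the tert-butyl member; the ethoxy member's is the lower by 15.3 kcal/mol. The ethoxy member's barrier moves by +3.3 kcal/mol from B3LYP-D3(BJ)/def2-SVP to ωB97M-V/def2-TZVP, the tert-butyl member's by +3.6 kcal/mol; the tert-butyl member's barrier less the ethoxy member's makes a gap of +15.0 kcal/mol before the change and of +15.3 kcal/mol after, a move of 0.3 kcal/mol. With 368 pairs of 264 reactions of this class counted, the sizes of the moves have these medians: 3.5 kcal/mol for a barrier, 0.3 kcal/mol for a gap; for eight of ten gaps the move is 1.5 kcal/mol or less; of the 296 pairs whose gap is called at B3LYP-D3(BJ)/def2-SVP, the order at ωB97M-V/def2-TZVP is the same in 279, the reverse in none and too close to call in 17; this pair is one of those counted. As for a further pair of this class, the gap at B3LYP-D3(BJ)/def2-SVP carries over to ωB97M-V/def2-TZVP as it is, within 1.5 kcal/mol in eight cases of ten; a single barrier is another matter: its median move, 3.5 kcal/mol, is at least twice the gap's, 0.3 kcal/mol; how true either level is lies outside these numbers. This pair's own move of the gap, 0.3 kcal/mol, lies within the 1.5 kcal/mol that covers eight cases of ten; the ethoxy member has the lower barrier at B3LYP-D3(BJ)/def2-SVP and at ωB97M-V/def2-TZVP alike: the order holds.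

How often such an estimate holds was counted on some computed cases of the class; for further cases it may hold less often.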